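Question: for the step `CC(=O)[N:5]=[S@@:2](C#N)[CH2:7][C:4](C)=[CH2:9]>>CC(=O)[N:5]([CH2:9][C:4](C)=[CH2:7])[S:2]C#N`, how high is the barrier and what does the transition state look like?

The forecaster saw the structures and the bonds that change; it saw no number of the calculation. Those drawings are where the answer begins. In the reactant, S2 carries three groups: the cyano group, the nitrogen N5 through a drawn double bond, and the allyl chain through C7. N5 bears the acetyl group. The chain runs from C7 to C4, which bears a methyl group, and on to the terminal methylene carbon C9, with the double bond drawn between C4 and C9. In the product, N5 is singly bonded to S2 and also bonded to the acetyl group and to C9. S2 keeps the cyano group. The double bond stands between C4 and C7, and C7 has become the terminal methylene carbon.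

As drawn, from left to right, this step is a [2,3] rearrangement of an allyl sulfilimine to an N-allyl sulfenamide.

Reading the two drawings against each other, C9-N5 forms and C7-S2 breaks. C4-C7 rises to a double bond and C9-C4 drops to a single bond. The drawings leave two things open: the height of the barrier and the look of the transition state.

The forecaster reasoned that the cyano group should draw electron density away from sulfur. It reasoned that this should weaken C7-S2 and make sulfur a good leaving partner. The forecaster argued that the acetyl group should spread the lone-pair density of N5 into the carbonyl. It expected this to temper the attack of N5 on C9 and to slow the bond-forming part a little. The forecaster weighed these effects and guessed a figure for the barrier. The forecaster reasoned that the step should be markedly exergonic and that the breaking bond should be the weak one. It concluded that the transition state should be early and should resemble the reactant. It expected only moderate stretching of C7-S2 at that point. It also expected the forming C9-N5 contact to stay long.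

Now the calculation. The level is ωB97M-V/def2-TZVP//B3LYP-D3(BJ)/def2-SVP in the gas phase, the energies are given in free energy (harmonic, 1 M) and a barrier is counted from the minimum at the reactant end of the path, unless something else is named. The energy of the whole step comes out as a -27.9 kcal/mol reaction energy between the minima at the two ends of the path, in free energy (harmonic, 1 M) at ωB97M-V/def2-TZVP//B3LYP-D3(BJ)/def2-SVP in the gas phase. The climb to the saddle point is a barrier of 17.4 kcal/mol above the minimum at the reactant end of the path, in free energy (harmonic, 1 M) at ωB97M-V/def2-TZVP//B3LYP-D3(BJ)/def2-SVP in the gas phase. The blind forecast of 17.0 kcal/mol for the barrier in free energy (harmonic, 1 M) above the minimum at the reactant end of the path at ωB97M-V/def2-TZVP//B3LYP-D3(BJ)/def2-SVP in the gas phase turned out 0.4 kcal/mol too low, which counts as a hit.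

The optimised saddle point has a single imaginary frequency of 175i cm-1, and the path runs in one stage. The motion in that mode is shared between the two bonds: C9-N5 makes up 64% of the stretching of the two forming and breaking bonds in the imaginary mode, and C7-S2 makes up 36% of the stretching of the two forming and breaking bonds in the imaginary mode.

Next come the geometries, beginning with the breaking bond. The reactant has a C7-S2 distance of 1.90 Å at the reactant end of the path, and the saddle point has a C7-S2 distance of 2.47 Å at the transition state. The forecast of 2.38 Å for C7-S2 turned out 0.09 Å too short, which counts as a hit.

The forming bond comes next. The product has a C9-N5 distance of 1.46 Å at the product end of the path, and the saddle point has a C9-N5 distance of 2.54 Å at the transition state. The forecast of 2.20 Å for C9-N5 turned out 0.34 Å too short.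

What remains is how far each bond has come. By bond order is meant the Wiberg bond order in the IAO basis, by charge the IAO charge, at B3LYP-D3(BJ)/def2-SVP. The saddle point carries a C7-S2 bond order of 0.32 at the transition state and a C9-N5 bond order of 0.19. Within the allyl chain it carries a C4-C7 bond order of 1.39 and a C9-C4 bond order of 1.54. Sulfur carries a charge of 0.91 e on S2 at the reactant end of the path and a charge of 0.64 e on S2 at the transition state. On the nitrogen the values are a charge of -0.64 e on N5 at the reactant end of the path and a charge of -0.57 e on N5 at the transition state. In terms of progress, C7-S2 has made 60% of its change in bond order, and C9-N5 has made 19% of its change in bond order. C7-S2 is further along than C9-N5 at the transition state. The two forming and breaking bonds have made 40% of their change in bond order on average at the transition state, with a synchronicity of 0.49 at the transition state. The blind forecast that the transition state would be early holds: this is an early transition state.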